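`Cl[C:8]([CH:2]=[CH2:9])=[CH2:7].CO/[CH:4]=[CH:5]/C=O`

Six carbon atoms make up the ring in which the bonds change at the saddle point: C9, C2, C8 and C7 from the chlorinated diene `Cl[C:8]([CH:2]=[CH2:9])=[CH2:7]`, and C4 and C5 from the alkene `CO/[CH:4]=[CH:5]/C=O`. The diene is s-cis there, and the approach is exo. Reading off the drawn structures, C9-C5 forms and C7-C4 forms, which closes the cyclohexene `CO[C@@H:4]1[CH2:7][C:8](Cl)=[CH:2][CH2:9][C@H:5]1C=O`. C9-C2 drops to a single bond, C8-C7 drops to a single bond, and C5-C4 drops to a single bond. C2-C8 rises to a double bond, and chlorine stays on C8. The methoxy group ends up on C4 and the aldehyde group on C5, next to each other in the product.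

The saddle point and the minima on both sides of it were optimised at B3LYP-D3(BJ)/def2-SVP in the gas phase. The two further levels are single points on those structures. For a chemist who wants to quote a barrier for this cycloaddition, the open questions are practical ones. What happens to the number when the basis set alone is exchanged? What happens when both functional and basis set are exchanged? How high is the barrier in each case?

A word on conventions comes before any energy: unless something else is named, an energy here is an electronic energy at B3LYP-D3(BJ)/def2-SVP in the gas phase, and a barrier is counted from the separated molecules.

Take the exchange of basis set to begin with: set against B3LYP-D3(BJ)/def2-SVP, B3LYP-D3(BJ)/6-31G(d)//B3LYP-D3(BJ)/def2-SVP moves the barrier, counted from the separated molecules, by 0.6 kcal/mol, which counts as about the same, both in electronic energy in the gas phase. Next comes the level that differs in both respects: set against B3LYP-D3(BJ)/def2-SVP, ωB97X-D/6-311+G(d,p)//B3LYP-D3(BJ)/def2-SVP raises the barrier, counted from the separated molecules, by 5.8 kcal/mol, both in electronic energy in the gas phase.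

Now the barriers themselves, in the same order of levels. As computed for this one saddle point, the barrier in electronic energy above the separated molecules in the gas phase, always with the saddle point and the minima on both sides as optimised at B3LYP-D3(BJ)/def2-SVP, comes to 17.2 kcal/mol at B3LYP-D3(BJ)/def2-SVP, 16.6 kcal/mol at B3LYP-D3(BJ)/6-31G(d) and 22.9 kcal/mol at ωB97X-D/6-311+G(d,p).

That leaves the energy of the whole step from the two starting molecules to the cyclohexene. The geometry's own level has a -36.8 kcal/mol reaction energy in electronic energy between the separate, relaxed molecules of the two sides at B3LYP-D3(BJ)/def2-SVP in the gas phase. With the other basis set the calculation finds a -37.3 kcal/mol reaction energy in electronic energy between the separate, relaxed molecules of the two sides at B3LYP-D3(BJ)/6-31G(d)//B3LYP-D3(BJ)/def2-SVP in the gas phase. The third level yields a -39.8 kcal/mol reaction energy in electronic energy between the separate, relaxed molecules of the two sides at ωB97X-D/6-311+G(d,p)//B3LYP-D3(BJ)/def2-SVP in the gas phase.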